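On the alkene side of `[CH:4]#[N+:5][O-:7].O=[N+]([O-])/[CH:9]=[CH:3]/C1CC1>>O=[N+]([O-])[C@H:9]1[O:7][N:5]=[CH:4][C@@H:3]1C1CC1`, a nitro group sits on C9 and a cyclopropyl ring on C3, and each of these two carbons also carries one hydrogen. The step drawn here, read from left to right, is a 1,3-dipolar cycloaddition of a nitrile oxide to an alkene.

The nitrile oxide `[CH:4]#[N+:5][O-:7]` is a chain of three heavy atoms: C4, which bears one hydrogen and no other substituent; N5, with a formal positive charge; and O7, with a formal negative charge. C4 is triple-bonded to N5, and N5 is single-bonded to O7. In the alkene `O=[N+]([O-])/[CH:9]=[CH:3]/C1CC1`, C9 and C3 are joined by a double bond, with the nitro group and the cyclopropyl ring drawn trans across it. The nitro group is attached to C9 through its nitrogen, and the three-membered ring is attached to C3 through one of its carbons. No bond within either group is among those that change.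

Two bonds form: C4-C3 joins the carbon end of the nitrile oxide to the carbon bearing the cyclopropyl ring, and O7-C9 joins the oxygen end to the carbon bearing the nitro group. In the same step, C3-C9 drops to a single bond, and C4-N5, a triple bond in the reactant, is a double bond in the product. At the saddle point, the reacting atoms C4, N5, O7, C9 and C3 form a ring of five atoms.

The product `O=[N+]([O-])[C@H:9]1[O:7][N:5]=[CH:4][C@@H:3]1C1CC1` contains a new five-membered ring of three carbons, one nitrogen and one oxygen. C9 now bears O7, the nitro group and a hydrogen, and C3 bears C4, the cyclopropyl ring and a hydrogen. C4 retains its hydrogen, and the formal charges on N5 and O7 are gone.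

Gas phase, electronic energies, barriers from the separated molecules; the geometries come from B3LYP-D3(BJ)/def2-SVP. At B3LYP/def2-SVP this step's barrier is 17.5 kcal/mol, at B3LYP-D3(BJ)/def2-SVP 11.3 kcal/mol: a move by -6.2 kcal/mol. That move has a median of -7.7 kcal/mol in its class (1,453 steps computed alike) and runs from -9.1 kcal/mol to -6.3 kcal/mol in eight of ten: this step lies over the upper end of that span. In eight of ten or more of these steps the class's median, added to the barrier at B3LYP/def2-SVP, gave the barrier at B3LYP-D3(BJ)/def2-SVP to within 1.4 kcal/mol: on a next step of the class computed alike allow for that much. For this step the sum did not come within the allowance: 9.8 kcal/mol, 1.5 kcal/mol from its barrier at B3LYP-D3(BJ)/def2-SVP.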